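`CC(C)[C:4](C)=[C:7]=O.FC(F)[CH:5]=[O:8]>>CC(C)[C@:4]1(C)[C:7](=O)[O:8][C@H:5]1C(F)F`

`CO[C:4](C)=[C:7]=O.FC(F)[CH:5]=[O:8]>>CO[C@@:4]1(C)[C:7](=O)[O:8][C@@H:5]1C(F)F`

Read from left to right, both reactions drawn here are of one class: each is a [2+2] cycloaddition of a ketene with a carbonyl compound to a beta-lactone.

The single change between the two structures is the group on C4: an isopropyl group in the isopropyl member, a methoxy group in the methoxy member. That group is bonded directly to C4, an atom that gains a bond in the reaction; the isopropyl group is attached through its central carbon, the methoxy group through its oxygen. The rest of the reactants is drawn alike. Each ketene has a methyl group on C4, with C4 double-bonded to C7 and C7 double-bonded to a terminal oxygen. The partner in both reactions is the same aldehyde: C5 carries one hydrogen and a difluoromethyl group and is double-bonded to O8. In both reactions two bonds form, C4-C5 and C7-O8. C4-C7 drops to a single bond, and C5-O8 drops to a single bond; as drawn, no bond breaks outright. Each product is a beta-lactone with a four-membered ring. The ring runs from C4 through C7 and O8 to C5 and back to C4. C7 keeps its terminal oxygen as the lactone carbonyl, and C4 and C5 are stereocentres.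

The two barriers have the same kind of zero: the separated molecules; a gap is called only where it is larger than 1.0 kcal/mol; no structure is optimised anew in the solvent model: the geometries are the gas-phase ones; the barriers are given in electronic energy, all of them at B3LYP-D3(BJ)/def2-SVP.

In the gas phase one finds a barrier of 18.4 kcal/mol for the isopropyl member and of 8.7 kcal/mol for the methoxy member: the methoxy member has the lower barrier, by 9.7 kcal/mol.

In a conductor-like polarizable continuum model of toluene the barrier is 18.1 kcal/mol for the isopropyl member and 9.2 kcal/mol for the methoxy member; the methoxy member's is the lower by 8.9 kcal/mol.

From the gas phase to the conductor-like model of toluene the isopropyl member's barrier moves by -0.3 kcal/mol and the methoxy member's by +0.5 kcal/mol; the gap, the methoxy member's barrier less the isopropyl member's, goes from -9.7 kcal/mol to -8.9 kcal/mol: a move of 0.8 kcal/mol.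

Across 458 counted pairs of 356 reactions in this class, the median size of a barrier's move is 0.5 kcal/mol, that of a gap's move 0.3 kcal/mol; 0.7 kcal/mol or less is the move of eight gaps in ten; of the 335 pairs whose gap is called in the gas phase, the order in the conductor-like model of toluene is the same in 318, the reverse in none and too close to call in 17; this pair is among those counted.

Where a further pair of the class comes in, the gap in the gas phase stands for the gap in the conductor-like model of toluene, give or take 0.7 kcal/mol in eight cases of ten; a single barrier moves further, though by less than twice as much: 0.5 kcal/mol in the median against 0.3 kcal/mol; the 0.7 kcal/mol comes from the spread of the gaps' moves and says nothing of the error of the continuum model.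

Here the gap moves by 0.8 kcal/mol, which is beyond the allowance of 0.7 kcal/mol; the methoxy member has the lower barrier in the gas phase and in the conductor-like model of toluene alike: the order holds.

How often such an estimate holds was counted on some computed cases of the class; for further cases it may hold less often.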